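Two bonds have to be made in `c1ccc([N+:2](=[CH2:7])[O-:1])cc1.CO[C:5]#[C:3]C>>CO[C:5]1=[C:3](C)[CH2:7][N:2](c2ccccc2)[O:1]1`: C7-C3 and O1-C5. As drawn, from left to right, this step is a 1,3-dipolar cycloaddition of a nitrone to an alkyne. The left-hand partner, `[CH2:7]=[N+:2]([O-:1])c1ccccc1`, has its methylene carbon C7 doubly bonded to N2, and N2 also carries the phenyl ring and O1; as drawn, N2 bears a formal positive charge and O1 a formal negative one. The right-hand partner, `C[C:3]#[C:5]OC`, joins C3 and C5 by a triple bond, with the methyl group on C3 and the methoxy group on C5. So each new bond links one atom of the nitrone to one atom of the alkyne. The drawing asks for two further changes of bond. C7-N2 drops to a single bond. C3-C5, triple on the left, is double on the right. The right-hand side, `CO[C:5]1=[C:3](C)[CH2:7][N:2](c2ccccc2)[O:1]1`, contains a five-membered ring and has no formal charges; it keeps the phenyl ring on nitrogen and holds the methyl and methoxy groups on its carbon-carbon double bond. In that ring, O1 lies between N2 and C5, and C3 lies between C7 and C5.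

How high the path climbs, and where on it the transition state stands, are left open by the drawing. The calculation has to supply both. Here the level is B3LYP-D3(BJ)/def2-SVP in the gas phase, energies are told in electronic energy and a barrier is measured from the complex of the two partners, save where something else is named. The bond orders are of Wiberg's kind, in the IAO basis. Along the path the bonds change in one stage.

The atoms to look at on the path are C7 and C3 for one new bond, O1 and C5 for the other. In the calculation, 25% of the way along the stretch of the path in which the bonds change, the electronic energy at B3LYP-D3(BJ)/def2-SVP in the gas phase lies 13.2 kcal/mol above the complex of the two partners; C7-C3 measures 2.33 Å (bond order 0.21), O1-C5 measures 2.37 Å (0.15). Where does the transition state lie? On the computed path, 32% of the stretch of the path in which the bonds change lies before the transition state. How high does it stand? The optimised saddle point carries a 13.9 kcal/mol barrier above the complex of the two partners, in electronic energy at B3LYP-D3(BJ)/def2-SVP in the gas phase. Beside that figure stands a 16.8 kcal/mol barrier above the complex of the two partners, in electronic energy at ωB97M-V/def2-TZVP//B3LYP-D3(BJ)/def2-SVP in the gas phase. How far have the forming bonds come at the transition state? For this saddle point, early or late is judged here by the bond orders: on average the two forming bonds have come 26% of their way at the transition state (early under 40%, late over 60%), which makes it early; the place on the way, in per cent of the stretch, is a second measure.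

On the product side of the transition state, the bonds to read are again C7-C3 and O1-C5. 76% of the way along the stretch of the path in which the bonds change, the electronic energy at B3LYP-D3(BJ)/def2-SVP in the gas phase lies 17.8 kcal/mol below the complex of the two partners; C7-C3 measures 1.63 Å (bond order 0.90), O1-C5 measures 1.81 Å (0.68). The path goes on beyond the point at 76% of that stretch: the energy there is still 34.6 kcal/mol above the minimum at the product end of the path. The computed path carries a -52.4 kcal/mol reaction energy between the minima at the two ends of the path, in electronic energy at B3LYP-D3(BJ)/def2-SVP in the gas phase.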